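Bonds to be made and broken, on the named atoms of `[BH3-:7][NH3+:6].CCC[N:2]=[CH2:5]>>[BH2:7][NH2:6].CCC[NH:2][CH3:5]`: H6-N2 and H7-C5 form, H6-N6 and B7-H7 break. The step drawn here, read from left to right, is a transfer of two hydrogens from an amine borane to an imine. The amine borane `[BH3-:7][NH3+:6]` bears three hydrogens on B7, among them H7, and three on N6, among them H6; B7 carries a formal negative charge and N6 a formal positive one. The imine `[CH2:5]=[N:2]CCC` has a double bond between C5 and N2; C5 is a methylene end, and N2 bears the propyl chain and no hydrogen. C5-N2 drops to a single bond. In the product `CCC[NH:2][CH3:5]`, N2 now bears the former H6 as its one hydrogen and C5 bears three hydrogens, H7 the new one; beside it stands `[BH2:7][NH2:6]`, with two hydrogens on B7, two on N6 and no formal charge. Electronic energies in the gas phase, barriers from the separated molecules; both levels on geometries from B3LYP-D3(BJ)/def2-SVP. At M06-2X/def2-TZVP this step's barrier is 10.2 kcal/mol, at ωB97M-V/def2-TZVP 12.0 kcal/mol: a move by +1.8 kcal/mol. Eight of ten of the 73 steps of its class computed alike show a move between +1.0 kcal/mol and +2.2 kcal/mol, with a median of +1.6 kcal/mol: this step lies inside that span. The barrier at ωB97M-V/def2-TZVP of a next step computed alike is estimated by its barrier at M06-2X/def2-TZVP with the class's median added, give or take 0.6 kcal/mol: the sum lay that near in eight of ten or more of the steps counted. If nothing is added, this step's barrier at M06-2X/def2-TZVP is 1.8 kcal/mol off the one at ωB97M-V/def2-TZVP; the class's median added gives a sum of 11.8 kcal/mol, 0.2 kcal/mol away: within the allowance. The 73 steps counted do not include this step.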